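Student: In `C/[N:9]=[N+:3](\C)[N-:7]C(=O)C(F)(F)F.C/[CH:8]=[CH:1]/[N+](=O)[O-]>>C[N:9]1[N:3](C)[N:7](C(=O)C(F)(F)F)[C@@H:1]([N+](=O)[O-])[C@@H:8]1C`, which bonds have to be made and broken, and how high is the barrier of this step?

Tutor: Two bonds form, N9-C8 and N7-C1, and no link between atoms is lost: N9-N3 drops to a single bond, and C8-C1 drops to a single bond. The step drawn here, read from left to right, is a 1,3-dipolar cycloaddition of an azimine to an alkene.

Take the azimine. It is an open chain of three nitrogen atoms, N9, N3 and N7. N9 carries a methyl group and is joined by a double bond to N3. N3 carries a second methyl group and the formal positive charge, and a single bond joins it to N7. N7 carries the formal negative charge and a trifluoroacetyl group, bound through that group's carbonyl carbon. The two ends of the chain, N9 and N7, are the atoms that take up the new bonds.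

Now the alkene. Its double bond joins C8 and C1, each with one hydrogen. C8 carries a methyl group and C1 a nitro group, and the two groups are drawn trans across the double bond. Each end of the alkene meets one end of the azimine: the methyl-bearing C8 meets N9, and the nitro-bearing C1 meets N7.

What is new in the product is a saturated five-membered ring of three nitrogen atoms and two carbon atoms, in which N3 and N7 carry no formal charge, and C1 and C8 are stereocentres, each drawn with a defined configuration.

Both barriers count from the separated molecules, at B3LYP-D3(BJ)/def2-SVP, with geometries and harmonic frequencies of that level, as ideal gases at 298.15 K and 1 atm each; in this class two molecules meet at the saddle point. This step's numbers are for its exo transition state. Zero-point energy, thermal enthalpy and entropy all change on the way up; the first two changes, and minus the temperature times the third, make the electronic barrier a free energy of activation. +16.5 kcal/mol: that is the correction of this step, whose barrier is 9.0 kcal/mol in electronic energy and 25.5 kcal/mol in free energy. +15.7 kcal/mol is the entropy term by itself: where two molecules moved and turned freely, one unit does so at the saddle point, and the rest has become vibration. Among 198 steps of this class the correction runs from +14.1 kcal/mol to +16.4 kcal/mol in four cases of five, with +15.4 kcal/mol as its median; the step told here lies over that range. With only the electronic barrier of a further step in hand: add 15.4 kcal/mol, keep 1.3 kcal/mol as margin; at least four of five counted steps lay inside. Here: 9.0 kcal/mol plus 15.4 kcal/mol makes 24.4 kcal/mol, against 25.5 kcal/mol computed: 1.1 kcal/mol apart, inside the margin; the margin is the longer of that range's two sides from the median, so a step beyond the end nearer the median can still lie inside it. On the same geometries the more reliable ωB97M-V/def2-TZVP gives this step an electronic barrier of 18.2 kcal/mol.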